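Let us start with what is on the board: `C[C:8]([CH3:1])=[C:4](C)/[CH:3]=[N:9]/C1CCC1>>C[C:8](=[CH2:1])/[C:4](C)=[CH:3]\[NH:9]C1CCC1`. On the left, C8 carries two methyl groups, and C1 is the one that holds H1. C4 carries one methyl group and is double-bonded to C8. C3 bears a single hydrogen and is double-bonded to N9, and N9 carries the cyclobutyl group. On the right, the former H1 is bonded to N9 and C1 is a methylene end. We can read the changes straight off the drawing: H1-N9 forms and H1-C1 breaks. C1-C8 and C4-C3 each rise to a double bond, while C8-C4 and C3-N9 each drop to a single bond.

As drawn, from left to right, this step is a [1,5] sigmatropic shift of hydrogen from a methyl group, cis to the imine carbon and facing the lone pair of nitrogen, to the nitrogen of a 1-azadiene, giving a dienamine.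

How high should this climb be? The forecaster reasoned that the hydrogen had to bridge two distant chain ends. It thought that nitrogen would accept the hydrogen more readily than a carbon end and ease the climb somewhat. It mistook the C1 methyl group, which is allylic, for an unactivated one that would still have to give up a strong carbon-hydrogen bond. And where should the step end? The forecaster reasoned that going from an imine to an enamine would cost energy. It reasoned that the loss of alkene substitution would add to that cost. The extended conjugation of the product was expected to offset this in part. On balance, the product was expected to lie above the reactant.

Now we need a number. The level is ωB97M-V/def2-TZVP//B3LYP-D3(BJ)/def2-SVP in the gas phase, the energies are given in electronic energy and a barrier is counted from the reactant at its lowest located minimum, unless something else is named. For this step the calculation finds a barrier of 31.2 kcal/mol in electronic energy above the reactant at its lowest located minimum at ωB97M-V/def2-TZVP//B3LYP-D3(BJ)/def2-SVP in the gas phase. The blind forecast of 36.0 kcal/mol for the barrier in electronic energy above the reactant at its lowest located minimum at ωB97M-V/def2-TZVP//B3LYP-D3(BJ)/def2-SVP in the gas phase came out 4.8 kcal/mol too high.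

Where do we count from? The reactant end of the path is a starting point of its own, and from there we have a barrier of 28.6 kcal/mol in electronic energy above the minimum at the reactant end of the path at ωB97M-V/def2-TZVP//B3LYP-D3(BJ)/def2-SVP in the gas phase.

Next we keep the geometries and change the level. The barrier in electronic energy above the reactant at its lowest located minimum in the gas phase, always with the saddle point and the minima on both sides as optimised at B3LYP-D3(BJ)/def2-SVP, comes to 27.2 kcal/mol at B3LYP-D3(BJ)/def2-SVP, 30.6 kcal/mol at M06-2X/6-311+G(d,p), 30.0 kcal/mol at ωB97X-D/6-311+G(d,p), 28.2 kcal/mol at ωB97X-D/def2-SVP and 31.2 kcal/mol at ωB97M-V/def2-TZVP. We can set two of these against the level of the geometries. In the first case, with B3LYP-D3(BJ)/def2-SVP as the reference, M06-2X/6-311+G(d,p)//B3LYP-D3(BJ)/def2-SVP gives a barrier, counted from the reactant at its lowest located minimum, that is 3.4 kcal/mol higher, in electronic energy in the gas phase. In the second, with B3LYP-D3(BJ)/def2-SVP as the reference, ωB97X-D/6-311+G(d,p)//B3LYP-D3(BJ)/def2-SVP gives a barrier, counted from the reactant at its lowest located minimum, that is 2.8 kcal/mol higher, in electronic energy in the gas phase.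

That leaves the far side of the saddle point. The step ends at a reaction energy of 4.5 kcal/mol in electronic energy between the reactant and the product, each at its lowest located minimum at ωB97M-V/def2-TZVP//B3LYP-D3(BJ)/def2-SVP in the gas phase. The blind forecast of 6.0 kcal/mol for the reaction energy in electronic energy between the reactant and the product, each at its lowest located minimum at ωB97M-V/def2-TZVP//B3LYP-D3(BJ)/def2-SVP in the gas phase came out 1.5 kcal/mol too high, which counts as a hit. The path shows a reaction energy of 1.9 kcal/mol in electronic energy between the minima at the two ends of the path at ωB97M-V/def2-TZVP//B3LYP-D3(BJ)/def2-SVP in the gas phase. The path also shows a reaction energy of 1.8 kcal/mol in electronic energy between the minima at the two ends of the path at B3LYP-D3(BJ)/def2-SVP in the gas phase.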